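`C/[N:2]=[C:4](\c1ccc(-c2cccc(Cl)c2)cc1)[N:9]=[N+:1]=[N-:8]`

One bond has to be made here: N2-N8 forms. None has to be broken outright. C4-N9 gains double-bond character, and N2-C4 and N1-N9 drop to single bonds. N1-N8, at the outer end of the azide group, is also involved; it is drawn double in the reactant.

The reaction as drawn is `C/[N:2]=[C:4](\c1ccc(-c2cccc(Cl)c2)cc1)[N:9]=[N+:1]=[N-:8]>>C[n:2]1[c:4](-c2ccc(-c3cccc(Cl)c3)cc2)[n:9][n:1][n:8]1`. As drawn, from left to right, this step is an azide-tetrazole ring closure.

Reading the reactant atom by atom sets out what has to happen. N2 carries the methyl group and is doubly bonded to C4. C4 carries the biaryl group, whose outer ring bears the chlorine, and is singly bonded to N9. N9 is the inner end of the azide group, doubly bonded to N1, which is in turn doubly bonded to N8. N1 bears the formal positive charge and N8 the formal negative charge. The atoms N2, C4, N9, N1 and N8 thus make up an open chain, and the new bond joins its two ends, so a ring closes. The methyl group stays on N2 and the biaryl group stays on C4.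

The product `Cn1nnnc1-c1ccc(-c2cccc(Cl)c2)cc1` has a five-membered ring holding four nitrogens and one carbon.

Throughout, the level is B3LYP-D3(BJ)/def2-SVP in the gas phase and the energies are given in electronic energy, unless something else is named; a barrier is counted from the minimum at the reactant end of the path. In addition, by bond order is meant the Wiberg bond order in the IAO basis.

In how many stages do the bonds change? Along the path the bonds change in one stage.

How high is the barrier between the two ends? The calculation arrives at a barrier in electronic energy above the minimum at the reactant end of the path at B3LYP-D3(BJ)/def2-SVP in the gas phase that comes to 13.0 kcal/mol. Beside it stands a barrier in electronic energy above the minimum at the reactant end of the path at ωB97M-V/def2-TZVP//B3LYP-D3(BJ)/def2-SVP in the gas phase that comes to 13.8 kcal/mol.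

Where on the path does the transition state lie? The transition state lies at 32% of the stretch of the path in which the bonds change, and judged by how far the bond changes have come, the transition state is early.

The bond to look at there is N2-N8, between the two ends of the chain. 32% into the stretch of the path in which the bonds change, the electronic energy at B3LYP-D3(BJ)/def2-SVP in the gas phase stands at 13.0 kcal/mol above the minimum at the reactant end of the path; N2-N8 is 2.20 Å long (bond order 0.32).

Next, the pair to look at is again N2 and N8, the atoms of the new bond. 96% into that stretch the energy stands at -11.2 kcal/mol; N2-N8 is 1.46 Å long (bond order 1.10).

The point at 96% of that stretch is not the path's end: its energy stands 6.9 kcal/mol above the minimum at the product end of the path. For the step, the calculation yields a reaction energy in electronic energy between the minima at the two ends of the path at B3LYP-D3(BJ)/def2-SVP in the gas phase that comes to -18.1 kcal/mol.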